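The forecaster had the drawing and nothing else: the structures, the bonds that change, the level and the medium, and no number from any calculation. The drawing is this: `Cc1ccc(COc2ccc(Br)cc2C[N@@H+:6]([C@H](C)c2ccccc2)[C@:9](Oc2ccccc2)(OC(C)(C)C)[O-:2])cc1.[nH:3]1[c:8](cccc1)=[O:5]>>c1c(ccc(c1)COc1c(C[N:6]([C@@H](c2ccccc2)C)[C@:9](Oc2ccccc2)(OC(C)(C)C)[OH:2])cc(cc1)Br)C.[c:8]1([OH:5])cccc[n:3]1`. What happens here is a proton relay through 2-pyridone which converts a zwitterionic tetrahedral adduct into the neutral form.

In the substrate, N6 carries H6 and a positive charge, and O2 on the neighbouring C9 carries a negative charge. C9 also bears a phenoxy group and a tert-butoxy group. In the pyridone, N3 carries H3 and C8 carries O5 as a carbonyl oxygen. Two bonds form, O2-H3 and H6-O5, and two break, N6-H6 and N3-H3. In the products O2 carries the former H3, O5 carries the former H6, and neither N6 nor N3 holds a hydrogen. What the drawing could not tell was how high the barrier stands or how long these bonds are at the saddle point.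

The forecaster reasoned that the pyridone would work as a two-handed shuttle. It pictured N3 giving H3 to O2 and O5 taking H6 from N6. The forecaster thought the closed loop of atoms would let both hydrogens shift along nearly straight lines. It reasoned that separated charges would be very costly in the gas phase and that removing them should ease the step. It concluded that the barrier should come mainly from pressing the heavy atoms together and reshuffling electrons.

For the bonds, the forecaster thought the alkoxide O2 would be by far the strongest base present and the N3-H3 bond fairly acidic. It therefore expected H3 to be mostly on O2 at the saddle. The forecaster reasoned that O5 would then become strongly basic and pull on H6. It expected N6-H6 to be clearly stretched, with H6 roughly between N6 and O5.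

Now to the calculation. Gas-phase electronic energy is meant, measured from the reactant-side minimum; at the start of the path the molecules lie together as one complex. OrbMol v2 (a neural network potential) produced both geometries and energies.

The computation gives a reaction energy that comes to 2.0 kcal/mol from one end of the path to the other, where the products remain together as one complex. The step faces a barrier of 8.6 kcal/mol. The blind forecast of 2.5 kcal/mol for the barrier lay 6.1 kcal/mol too low. The start is one located arrangement of the partners, in one conformer, which need not be the lowest.

The lengths on the pyridone side come next. At the ring nitrogen, the optimised structures put N3-H3 measuring 1.04 Å in the path's first minimum beside N3-H3 at 1.49 Å at the saddle point. At the exocyclic oxygen, they pair H6-O5 measuring 0.99 Å in the path's last minimum with an H6-O5 separation of 1.32 Å in the transition structure.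

GFN2-xTB yielded the Wiberg bond orders. The pyridone side counts N3-H3 with a bond order of 0.22 in the transition structure, H6-O5 with a bond order of 0.34 and O5-C8 with a bond order of 1.32. On the substrate side stand O2-H3 with a bond order of 0.64, N6-H6 with a bond order of 0.55 and C9-O2 with a bond order of 1.08.

That leaves the two lengths on the substrate. At O2, the calculation sets O2-H3 measuring 1.00 Å at the path's product end beside O2-H3 of length 1.07 Å at the saddle point. The forecast of 1.12 Å for O2-H3 proved 0.05 Å too long. At N6, the geometries pair N6-H6 measuring 1.04 Å at the reactant end of the path with N6-H6 of length 1.20 Å in the transition structure. The forecast of 1.22 Å for N6-H6 was 0.02 Å too long. The potential stands in for ωB97M-V in def2-TZVPD. A shift fitted to DFT on related steps lowered the energy of the saddle point by three tenths of a kcal/mol. Zero-point energy is left out of the electronic energies, and a hydrogen moves in this step.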